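`o1[cH:2][cH:3][cH:5][cH:7]1.C/[CH:4]=[CH:6]/[N+](=O)[O-]`

Notes to self, on what "the barrier" of this cycloaddition means. The ring in which the bonds change has six atoms: C2, C3, C5 and C7 of the furan `c1ccoc1`, plus C4 and C6 of the nitroalkene `C/C=C/[N+](=O)[O-]`. The labelled reaction is `o1[cH:2][cH:3][cH:5][cH:7]1.C/[CH:4]=[CH:6]/[N+](=O)[O-]>>C[C@@H:4]1[C@H:2]2O[C@H:7]([CH:5]=[CH:3]2)[C@H:6]1[N+](=O)[O-]`. C4 carries the methyl group and C6 carries the nitro group. Reading the drawn structures: C2-C4 forms and C7-C6 forms. C3-C5 rises to a double bond. C2-C3 drops to a single bond, C5-C7 drops to a single bond, and C4-C6 drops to a single bond. The ring oxygen stays joined to C2 and C7, so it ends up as a bridge in the bicyclic product `C[C@H]1[C@H]([N+](=O)[O-])[C@H]2C=C[C@@H]1O2`. The saddle point studied is the exo one.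

Questions to keep open. How high is the climb to this saddle point? How does that number depend on the functional and basis set used for the energy, when the geometries are kept fixed? What does a continuum solvent do to it?

Convention before any energy: unless something else is named, an energy here is an electronic energy at ωB97M-V/def2-TZVP on geometries from B3LYP-D3(BJ)/def2-SVP in the gas phase, and a barrier is counted from the separated molecules. In that convention the exo saddle point has a barrier of 19.9 kcal/mol in electronic energy above the separated molecules at ωB97M-V/def2-TZVP//B3LYP-D3(BJ)/def2-SVP in the gas phase.

Now the same geometries with other energies. Side by side, with the saddle point and the minima on both sides kept as optimised at B3LYP-D3(BJ)/def2-SVP, the barrier in electronic energy above the separated molecules in the gas phase comes to 16.7 kcal/mol at B3LYP-D3(BJ)/def2-SVP, 17.1 kcal/mol at M06-2X/6-311+G(d,p), 22.0 kcal/mol at ωB97X-D/def2-TZVP and 19.9 kcal/mol at ωB97M-V/def2-TZVP. Next, each shift against the geometry's own method. For one of them, set against B3LYP-D3(BJ)/def2-SVP, M06-2X/6-311+G(d,p)//B3LYP-D3(BJ)/def2-SVP moves the barrier, counted from the separated molecules, by 0.4 kcal/mol, which counts as about the same, both in electronic energy in the gas phase. For the other, set against B3LYP-D3(BJ)/def2-SVP, ωB97X-D/def2-TZVP//B3LYP-D3(BJ)/def2-SVP raises the barrier, counted from the separated molecules, by 5.3 kcal/mol, both in electronic energy in the gas phase.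

Then the surroundings, four cases in turn. In the calculation, going from the gas phase to a conductor-like polarizable continuum model of acetonitrile at B3LYP-D3(BJ)/def2-SVP, in electronic energy, lowers the barrier, counted from the separated molecules, by 1.2 kcal/mol. Next, going from the gas phase to the SMD (solvation model based on density) continuum model of acetonitrile at B3LYP-D3(BJ)/def2-SVP, in electronic energy, lowers the barrier, counted from the separated molecules, by 1.3 kcal/mol. Then, going from the gas phase to a conductor-like polarizable continuum model of toluene at B3LYP-D3(BJ)/def2-SVP, in electronic energy, moves the barrier, counted from the separated molecules, by 0.6 kcal/mol, which counts as about the same. Finally, going from the gas phase to the SMD (solvation model based on density) continuum model of toluene at B3LYP-D3(BJ)/def2-SVP, in electronic energy, moves the barrier, counted from the separated molecules, by 0.2 kcal/mol, which counts as about the same.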